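Which groups sit on or next to the reacting atoms? Take the reaction as drawn: `CC(=O)[N-:3][N+:4](C)=[CH2:8].C[C:1]#[C:7]Br>>CC(=O)[N:3]1[N:4](C)[CH2:8][C:1](C)=[C:7]1Br`. On the left you have two molecules. In `[CH2:8]=[N+:4](C)[N-:3]C(C)=O` an acetyl group sits on N3, and N3 carries the formal negative charge. Its neighbour N4 carries the formal positive charge, bears a methyl group and is doubly bonded to C8, a methylene end with two hydrogens. In `C[C:1]#[C:7]Br` the triple bond joins C1 and C7; C1 bears a methyl group and C7 bears a bromine atom.

The step drawn here, read from left to right, is a 1,3-dipolar cycloaddition of an azomethine imine to an alkyne.

Which bonds do you have to follow? There are four. C8-C1 forms: the methylene end of the azomethine imine is joined to the carbon of the alkyne that bears the methyl group. N3-C7 forms: the nitrogen with the acetyl group is joined to the carbon with the bromine. Two bonds form, then, and both run from one molecule to the other. What happens to the multiple bonds? C8-N4 drops to a single bond, and C1-C7 drops to a double bond.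

And what stays as it was? The bond between the two nitrogens is drawn single on both sides, the carbon-bromine bond stands in both drawings, and so does the carbonyl group of the acetyl group. Every atom on the left is there on the right, so nothing leaves.

What is new in `CC(=O)[N:3]1[C:7](Br)=[C:1](C)[CH2:8][N:4]1C`? It has a five-membered ring of N3, N4, C8, C1 and C7, and the formal charges of the azomethine imine are gone.

B3LYP-D3(BJ)/def2-SVP for energies, geometries and harmonic frequencies alike, ideal gases at 298.15 K and 1 atm each; in this class two molecules meet at the saddle point, and barriers count from the separated molecules. From electronic to Gibbs free energy a barrier adds three changes: zero-point energy, thermal enthalpy, and entropy times minus the temperature. The barrier goes from 8.6 kcal/mol in electronic energy to 21.5 kcal/mol in free energy: by +12.9 kcal/mol. By itself the entropy term is +12.3 kcal/mol: two molecules that moved freely are one unit at the saddle point, and that motion is now vibration. 54 reactions counted for the class: a median correction of +13.2 kcal/mol, four in five between +11.7 kcal/mol and +15.0 kcal/mol; here it lies inside that range. A margin of 1.8 kcal/mol around the electronic barrier plus 13.2 kcal/mol took in at least four in five of these reactions: keep it for a further reaction. Here: 21.8 kcal/mol by the sum, 21.5 kcal/mol by the calculation: 0.3 kcal/mol apart, inside the margin.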